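I begin with the drawing: `CC[C:8](C)=[N+:7]=[N-:2].c1coc(C[C:6]#[CH:9])n1>>CC[C@:8]1(C)[N:7]=[N:2][C:6](Cc2ncco2)=[CH:9]1`. C8 is the diazo carbon, and it carries an ethyl and a methyl group. N7 sits between C8 and the terminal nitrogen N2. The alkyne has two ends. C9 carries a hydrogen. C6 carries a methylene, and that methylene carries the oxazol-2-yl ring.

The second alkyne is `C#CCOC(F)(F)F`. The diazo partner stays as it was, and the methylene stays too. Where the ring stood, the trifluoromethoxy group now stands.

Now the bonds. C8-C9 forms. N2-C6 forms. C8-N7 drops to a single bond, and C6-C9 drops to a double bond. I count five atoms in the new ring: C8, N7, N2, C6, C9.

Where is the change? It touches neither C6 nor C9. It sits on the methylene next to C6, one atom beyond an atom that gains a bond.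

The forecaster reasoned that the filled orbital of the diazo compound would meet the empty orbital of the alkyne. It reasoned that a lower acceptor level on the alkyne should lower the barrier. The forecaster assumed that the methylene would insulate either group from the triple bond. It expected an inductive effect through that saturated carbon. The forecaster judged the trifluoromethoxy group to pull harder than the oxazol-2-yl ring. It expected the trifluoromethoxy alkyne to have the lower acceptor orbital and the lower barrier. It expected the saturated carbon to limit the gap between the two barriers.

For the energies, unless something else is named, barriers are counted from the separated molecules and given in electronic energy, in the gas phase, at ωB97M-V/def2-TZVP//B3LYP-D3(BJ)/def2-SVP. The blind forecast that the trifluoromethoxy member would have the lower barrier holds: the barrier in electronic energy above the separated molecules at ωB97M-V/def2-TZVP//B3LYP-D3(BJ)/def2-SVP in the gas phase for the trifluoromethoxy member, 8.2 kcal/mol, is lower than that for the oxazol-2-yl member, 11.2 kcal/mol. On the size of the gap, the blind forecast of 1.0 kcal/mol for the gap by which the trifluoromethoxy member would lie below the other, both barriers taken in electronic energy above the separated molecules at ωB97M-V/def2-TZVP//B3LYP-D3(BJ)/def2-SVP in the gas phase, came out 2.0 kcal/mol too small, which counts as a hit. The barrier in electronic energy above the separated molecules at ωB97M-V/def2-TZVP//B3LYP-D3(BJ)/def2-SVP in the gas phase of the oxazol-2-yl member lies 3.0 kcal/mol above that of the trifluoromethoxy member.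

Now I look inside the two transition states. I fix my terms for that: bond orders are Wiberg bond orders in the IAO basis and charges are IAO charges, at B3LYP-D3(BJ)/def2-SVP. The transition state is early in both members. I ask next about the progress of the new bonds and about the two ends of the dipole. The two members are about the same in the mean share of their change in bond order that the two forming bonds have made, the charge on C8 and the charge on N2, all at the transition state.

I leave C8 and N2 there and turn to the alkyne. C6 stands next to the changed methylene, and N2-C6 is one of the two new bonds. I take C6 now. The oxazol-2-yl member has C6 with a charge of -0.06 e at the transition state of the oxazol-2-yl member, and the trifluoromethoxy member has C6 with a charge of -0.08 e at the transition state of the trifluoromethoxy member.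

Then I move to C9, the alkyne carbon with the hydrogen. The oxazol-2-yl member shows C9 with a charge of -0.25 e at the transition state of the oxazol-2-yl member, and the trifluoromethoxy member shows C9 with a charge of -0.23 e at the transition state of the trifluoromethoxy member.

How evenly do the two new bonds grow? The synchronicity at the transition state of the oxazol-2-yl member, 0.83, is larger than that at the transition state of the trifluoromethoxy member, 0.77.

Where does each step end? The reaction energy in electronic energy between the separate, relaxed molecules of the two sides at ωB97M-V/def2-TZVP//B3LYP-D3(BJ)/def2-SVP in the gas phase for the oxazol-2-yl member, -62.1 kcal/mol, is higher than that for the trifluoromethoxy member, -63.3 kcal/mol.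

I take one last look at the two barriers. The barrier in electronic energy above the separated molecules at B3LYP-D3(BJ)/def2-SVP in the gas phase for the trifluoromethoxy member, 5.1 kcal/mol, is lower than that for the oxazol-2-yl member, 8.2 kcal/mol.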